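`[N-:1]=[N+:6]=[O:8].CC(=O)OCC[C:9]#[CH:4]`

On the alkyne side, the reacting atoms are the two ends of the triple bond. C9 carries a chain of two methylene carbons that leads to the oxygen of an acetate ester, and C4 carries a single hydrogen, making this a terminal alkyne. The partner is a molecule of just three atoms, with N1 at one end, N6 in the middle and O8 at the other end. It is drawn with a negative charge on N1 and a positive charge on N6, and it bears no substituent. The reaction as drawn is `[N-:1]=[N+:6]=[O:8].CC(=O)OCC[C:9]#[CH:4]>>CC(=O)OCC[c:9]1[o:8][n:6][n:1][cH:4]1`. The step drawn here, read from left to right, is a 1,3-dipolar cycloaddition of nitrous oxide to an alkyne. The product side holds one neutral molecule, a five-membered ring of three heteroatoms and two carbons. Two bonds are new: O8-C9 forms at the carbon with the chain, and N1-C4 forms at the carbon with the hydrogen. The drawing shows the triple bond of the alkyne gone, along with the double bond between the oxygen and the central nitrogen, while the double bond between the two nitrogens becomes part of the aromatic ring. The formal charges on N1 and N6 are gone as well. The ring atoms run in the order C9, O8, N6, N1, C4 and back to C9, with the three atoms of the partner in one unbroken stretch between the two former alkyne carbons.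

Both reaction energies are taken between the separate, relaxed molecules of the two sides, the reactant side's energy being taken off the product side's; throughout this class two molecules become one; energies, geometries and harmonic frequencies alike come from B3LYP-D3(BJ)/def2-SVP, gas phase. The electronic reaction energy of this step, -46.7 kcal/mol, becomes -42.9 kcal/mol with zero-point energy: the correction amounts to +3.8 kcal/mol. Joining two molecules into one turns part of their free motion into vibrations; each vibration holds zero-point energy even at absolute zero, and the product side carries more of that energy: the surplus is the correction. Class aside, over 30,156 computed steps in which two molecules become one, none larger than 28 non-hydrogen atoms, the corrections centre on a median of +4.5 kcal/mol, with four in five between +3.4 kcal/mol and +5.6 kcal/mol; where no class is known, the rule by the count of molecules serves: add 4.5 kcal/mol to the electronic reaction energy and keep a margin of 1.1 kcal/mol. That count is mostly of cycloadditions, though, and a whole class of any kind can lie outside its margin. Taken by itself, this class has 119 counted steps with a median correction of +3.6 kcal/mol, and +3.3 kcal/mol to +3.8 kcal/mol holds four in five; this step lies at the upper end of that range. To estimate the reaction energy with zero-point energy of a further step of this class, add 3.6 kcal/mol to its electronic reaction energy and allow a margin of 0.3 kcal/mol, and at least four in five of the counted corrections lie that near the median; both margins are on the correction between the two kinds of energy, neither on the level's own error. The rule by the count of molecules, worked on this step, gives -42.2 kcal/mol where the calculation has -42.9 kcal/mol: 0.7 kcal/mol apart, inside that rule's margin of 1.1 kcal/mol. The class's rule on this step: -46.7 kcal/mol plus 3.6 kcal/mol gives -43.1 kcal/mol, which lies 0.2 kcal/mol from the computed -42.9 kcal/mol, inside the class's margin of 0.3 kcal/mol; of the two the class's rule lands nearer.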